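A: The forecaster saw two drawn structures, the list of changing bonds, the level and the medium. It saw no geometry and no energy. The reactant is `C=[N:5][N:7](N)/[C:3](N)=[N:9]/C` and the product is `C=[N:5][N:9](C)/[C:3](N)=[N:7]/N`.

B: What do the drawings say by themselves?

A: In the reactant N5 is bonded to N7, and N7 is bonded to C3. In the product N5 is bonded to N9, which carries the methyl group. N7-N5 breaks and N5-N9 forms. N5, N7, C3 and N9 make a ring of four atoms at the saddle point.

B: And how did the forecaster get from there to a barrier?

A: The forecaster reasoned that N5 could use its lone pair to begin bonding to N9 while its bond to N7 was still breaking. It thought that this would make the shift cheaper than a four-centre shift of a carbon group. The forecaster argued that the ring would nonetheless be tight, and that the pi system of the amidine would be partly disrupted. It reasoned that the two amino groups would stabilise positive character on the amidine fragment. From this balance the forecaster inferred its figure for the barrier.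

B: What about the look of the transition state?

A: The forecaster judged the two sides to be nearly equal in energy, so it expected a central transition state. It expected both nitrogen-nitrogen distances to be stretched beyond a normal single bond, with the forming one slightly longer than the breaking one.

B: Now the geometry of the saddle point.

A: The calculation gives 2.08 Å for N5-N9 and 2.09 Å for N7-N5 at the transition state.

B: How far has each bond changed there? Say what the measure is.

A: For the measure, the charges are IAO charges and the bond orders are of Wiberg's kind, in the IAO basis, at B3LYP-D3(BJ)/def2-SVP on the data set's geometries. The calculation gives an N5-N9 bond order of 0.41 at the transition state and an N7-N5 bond order of 0.40. On each bond's share: N5-N9 stands at 36% of its change in bond order, and N7-N5 stands at 62% of its change in bond order. For the pair, on average the two forming and breaking bonds stand at 49% of their change in bond order.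

B: And the two bonds to C3?

A: The calculation gives an N7-C3 bond order of 1.34 and a C3-N9 bond order of 1.40.

B: Then the energies. Under which convention?

A: On the convention: what follows is electronic energy at B3LYP-D3/TZVP in the gas phase wherever nothing else is named, with each barrier counted from the reactant as the data set optimised it on its own. Bond orders and charges are ours, at B3LYP-D3(BJ)/def2-SVP on the geometries of the RGD1 data set; the energies are that set's own, at B3LYP-D3/TZVP; the set assigned the saddle point to this reaction with a trained classifier, and it reports no path followed from it at a DFT level. The calculation gives a 67.9 kcal/mol barrier in electronic energy at B3LYP-D3/TZVP in the gas phase (above the reactant as the data set optimised it on its own).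

B: What separates the two sides?

A: The calculation gives a reaction energy of -0.3 kcal/mol in electronic energy at B3LYP-D3/TZVP in the gas phase (between the molecules of the two sides, each as the data set optimised it on its own). For the back reaction it gives a reverse barrier in electronic energy at B3LYP-D3/TZVP in the gas phase (above the product as the data set optimised it on its own) that comes to 68.3 kcal/mol.

B: Go through the forecast item by item. The barrier?

A: On the barrier: the blind forecast of 35.0 kcal/mol for the barrier in electronic energy at B3LYP-D3/TZVP in the gas phase (above the reactant as the data set optimised it on its own) was 32.9 kcal/mol too low.

B: The position of the transition state?

A: On its position: the blind forecast that the transition state would be central holds: the transition state is central.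

B: The forming bond?

A: On N5-N9: the blind forecast of 1.92 Å for N5-N9 at the transition state was 0.16 Å too short.

B: The breaking bond?

A: On N7-N5: the forecast of 1.88 Å for N7-N5 was 0.21 Å too short.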